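`C=C/C=C/[c:7]1o[cH:6][cH:5][cH:3]1.C/[CH:4]=[CH:2]\C=O`

Let us begin at the board with the ring in which the bonds change: six atoms, with C7, C3, C5 and C6 from one partner and C2 and C4 from the other. Written out, the step is `C=C/C=C/[c:7]1o[cH:6][cH:5][cH:3]1.C/[CH:4]=[CH:2]\C=O>>C=C/C=C/[C@:7]12O[C@H:6]([CH:5]=[CH:3]1)[C@H:4](C)[C@@H:2]2C=O`. As drawn, from left to right, this step is a Diels-Alder reaction. Reading the two sides, we see that C7-C2 forms and C6-C4 forms. C3-C5 rises to a double bond, while C7-C3, C5-C6 and C2-C4 each drop to a single bond. The butadienyl chain stays on C7, the formyl group stays on C2 and the methyl group stays on C4. The transition state in the calculation is endo, with the formyl group s-cis to the reacting C2-C4 double bond.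

What do we mean when we say "the barrier" of this saddle point? From where do we count, and how high does it come out? Unless something else is named, barriers are counted from the separated molecules and given in electronic energy, in the gas phase, at ωB97M-V/def2-TZVP//B3LYP-D3(BJ)/def2-SVP. On that convention, the calculation gives a 19.1 kcal/mol barrier above the separated molecules, in electronic energy at ωB97M-V/def2-TZVP//B3LYP-D3(BJ)/def2-SVP in the gas phase.

Now we ask about the starting point. Beside that count we have a 24.2 kcal/mol barrier above the complex of the two partners, in electronic energy at ωB97M-V/def2-TZVP//B3LYP-D3(BJ)/def2-SVP in the gas phase. How far apart do the two starting points lie on the geometry's own level? Let us write that beside the other counts. Counted from the complex of the two partners the barrier in electronic energy at B3LYP-D3(BJ)/def2-SVP in the gas phase is 6.6 kcal/mol higher than counted from the separated molecules. Keep basis-set superposition in mind: with a double-zeta basis, partners that sit close use each other's basis functions, so the complex and the saddle point both come out a few kcal/mol too low relative to the separated molecules.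

We turn to the level of theory. Keeping the structures of the saddle point and of the minima on both sides as B3LYP-D3(BJ)/def2-SVP gave them, the barrier in electronic energy above the separated molecules in the gas phase is 14.2 kcal/mol at B3LYP-D3(BJ)/def2-SVP, 23.0 kcal/mol at B3LYP/6-31G(d), 16.7 kcal/mol at B3LYP-D3(BJ)/def2-TZVP, 17.4 kcal/mol at ωB97X-D/def2-SVP and 19.1 kcal/mol at ωB97M-V/def2-TZVP. Now we take the shifts one at a time. Set against B3LYP-D3(BJ)/def2-SVP, B3LYP/6-31G(d)//B3LYP-D3(BJ)/def2-SVP raises the barrier, counted from the separated molecules, by 8.8 kcal/mol; both barriers are in electronic energy in the gas phase. Next, set against B3LYP-D3(BJ)/def2-SVP, B3LYP-D3(BJ)/def2-TZVP//B3LYP-D3(BJ)/def2-SVP raises the barrier, counted from the separated molecules, by 2.5 kcal/mol; both barriers are in electronic energy in the gas phase. And set against B3LYP-D3(BJ)/def2-SVP, ωB97X-D/def2-SVP//B3LYP-D3(BJ)/def2-SVP raises the barrier, counted from the separated molecules, by 3.2 kcal/mol; both barriers are in electronic energy in the gas phase.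

Last comes the medium. Going from the gas phase to a conductor-like polarizable continuum model of toluene at B3LYP-D3(BJ)/def2-SVP, in electronic energy, moves the barrier, counted from the separated molecules, by 0.5 kcal/mol: the two values count as about the same. With the second toluene model, going from the gas phase to the SMD (solvation model based on density) continuum model of toluene at B3LYP-D3(BJ)/def2-SVP, in electronic energy, moves the barrier, counted from the separated molecules, by 0.1 kcal/mol: the two values count as about the same. For acetonitrile, going from the gas phase to the SMD (solvation model based on density) continuum model of acetonitrile at B3LYP-D3(BJ)/def2-SVP, in electronic energy, moves the barrier, counted from the separated molecules, by 0.8 kcal/mol: the two values count as about the same.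

Where does the step lead? We find a reaction energy that comes to 9.0 kcal/mol between the minima at the two ends of the path, in electronic energy at B3LYP-D3(BJ)/def2-SVP in the gas phase. We also find a reaction energy that comes to -1.0 kcal/mol between the minima at the two ends of the path, in electronic energy at ωB97M-V/def2-TZVP//B3LYP-D3(BJ)/def2-SVP in the gas phase.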